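Read from the drawing, the step is `O=[C:5]1[CH2:4][C@@H:7](c2ccccc2F)[O:9]1>>O=[C:5]=[O:9].Fc1ccccc1[CH:7]=[CH2:4]`. On the left stands one molecule, `O=[C:5]1[CH2:4][C@@H:7](c2ccccc2F)[O:9]1`, whose ring of four atoms runs from C5 through C4 and C7 to O9 and back to C5. C5 is a carbonyl carbon: it carries an exocyclic oxygen by a double bond and is joined in the ring to O9, so the ring contains an ester group. C4 is a methylene group, with two hydrogens and no other substituent. C7 bears one hydrogen and an aryl group, a benzene ring with a fluorine on the ring carbon next to the one bonded to C7. C7 is also the one stereocentre of the molecule as drawn. O9 carries nothing beyond its two ring bonds. On the right stand two molecules: `O=C=O`, which is carbon dioxide, and `C=Cc1ccccc1F`, an alkene with the same aryl group on one of its carbons.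

The step drawn here, read from left to right, is a loss of carbon dioxide from a beta-lactone ([2+2] cycloreversion to an alkene).

The reacting atoms are C4, C5, C7 and O9, so the aryl group sits directly on a reacting atom, the fluorine sits on the neighbouring position of that aryl ring, and the exocyclic oxygen sits on C5. Of the four ring bonds, two break. C4-C5 is lost, and C7-O9 is lost. These two bonds share no atom. The other two ring bonds stay in place and change their order: C4-C7 rises to a double bond, and O9-C5 rises to a double bond. No bond appears between atoms that were apart in the lactone, and no atom is added or taken away, so every atom on the left is found again on the right. C7 keeps its hydrogen and its aryl group, and C4 keeps its two hydrogens. In the alkene, C7 is no longer a stereocentre. C5 keeps both of its oxygens, O9 and the exocyclic one, each joined to it by a double bond. The four ring atoms thus part as two pairs, C4 with C7 and C5 with O9.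

At B3LYP-D3(BJ)/def2-SVP in the gas phase: electronic energies, counted from the minimum at the reactant end of the path; a bond's progress is the share made of its change in Wiberg bond order between the path's two ends. 32.9 kcal/mol up to the saddle point, -15.6 kcal/mol from end to end of the path. At the saddle point C4-C5 measures 1.72 Å (bond order 0.63) and C7-O9 measures 2.24 Å (bond order 0.16). At the saddle point the two breaking bonds have come 58% of their way on the mean; its class, 142 steps computed alike, has a median of 59%, with eight of ten from 57% to 60%: this step lies at the lower edge of that span, within a point of its end. Of these steps the half with a reaction energy of -14.7 kcal/mol or under has its saddle points at a median of 59%, the other half at 59%: within a point of each other: in this class the two halves do not part; this step is of the more downhill half. Its class beside two others computed alike, in the order of their median reaction energies; each gives that median and the median of how far the bonds have come at the saddle points: 233 steps of the kind a 1,3-dipolar cycloaddition of a diazo compound to an alkyne: -44.0 kcal/mol, 27%; this step's own class, 142 steps: -14.7 kcal/mol, 59%; 152 steps of the kind a [1,5]-sigmatropic shift of a silyl group around a cyclopentadiene ring: +1.4 kcal/mol, 51%. Of every 100 steps of this step's class 0 have the bond in C4-C5's place further along at the saddle point, 98 the one in C7-O9's place, and in 2 the two are level or no call can be made; in this step C7-O9 is the further along. In this step's class the bonds have come within 2 points of the class's median in eight of ten or more of the steps: so much to allow for on a next step of the class. With the geometries unchanged, a better level, ωB97M-V/def2-TZVP, gives this step a barrier of 40.1 kcal/mol.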